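As drawn, the two reactants `NC[NH:4][O:8][CH2:9]O` and `C[CH2:9][O:8][NH:4]CN` share one skeleton. A methylene carbon, C9, is bonded to the oxygen O8, O8 is bonded to the nitrogen N4, and N4 carries one hydrogen and an aminomethyl group. In the products, `NC[N@@H+:4]([O-:8])[CH2:9]O` and `C[CH2:9][N@@H+:4]([O-:8])CN`, C9 sits on N4, which now has a formal positive charge, and O8 has a formal negative charge. Two bonds change: C9-N4 forms and C9-O8 breaks. The three reacting atoms make up a ring of three at the transition state. The one difference between the members is the group on C9, an atom that takes part in both changing bonds: a hydroxy group in one member, a methyl group in the other.

The forecaster pictured a saddle point in which C9 would be bound by two long partial bonds and would carry positive character. The forecaster reasoned that a lone pair of the hydroxy oxygen should feed electron density into such a carbon, and that a methyl group would offer weaker help. It reasoned that inductive withdrawal by the hydroxy oxygen would work in the opposite sense. The forecaster thought that the hydroxy reactant should also gain some stability from two oxygens on one carbon, and that this would add to its barrier. In the forecaster's view these two effects would moderate the lone-pair effect and would leave it dominant. From the structures one would therefore expect the hydroxy member to react over the lower barrier, by a moderate margin.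

A convention comes before any energy: unless something else is named, an energy here is an electronic energy at B3LYP-D3/TZVP in the gas phase, and a barrier is counted from the reactant as the data set optimised it on its own. The energies are the RGD1 data set's own, at B3LYP-D3/TZVP; the set assigned each saddle point to its reaction with a trained classifier and reports no path followed from any of them at a DFT level; bond orders and charges are ours, at B3LYP-D3(BJ)/def2-SVP on the data set's geometries. On the two barriers: the blind forecast that the hydroxy member would have the lower barrier holds: the barrier in electronic energy at B3LYP-D3/TZVP in the gas phase (above the reactant as the data set optimised it on its own) for the hydroxy member, 70.1 kcal/mol, is lower than that for the methyl member, 72.0 kcal/mol. The calculation gives the difference directly: the barrier in electronic energy at B3LYP-D3/TZVP in the gas phase (above the reactant as the data set optimised it on its own) of the hydroxy member lies 1.9 kcal/mol below that of the methyl member. On the size of that gap: the blind forecast of 3.0 kcal/mol for the gap by which the hydroxy member would lie below the other, both barriers taken in electronic energy at B3LYP-D3/TZVP in the gas phase (above the reactant as the data set optimised it on its own), came out 1.1 kcal/mol too large, which counts as a hit.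

The two saddle points can now be set side by side. The varied group stands on C9. The bond to ask about next is C9-N4, and the calculation finds that C9-N4 at the transition state of the hydroxy member, 1.92 Å, is longer than that bond at the transition state of the methyl member, 1.86 Å. For shares of change a definition is needed: the bond orders are of Wiberg's kind, in the IAO basis, at B3LYP-D3(BJ)/def2-SVP on the data set's geometries. Within the hydroxy member, C9-O8 is further along than C9-N4 at the transition state of the hydroxy member. For the remaining descriptors the calculation finds that the two members are about the same in the C9-O8 distance, the share of its change in bond order that C9-N4 has made and the share of its change in bond order that C9-O8 has made, all at the transition state. As to position, the transition state is central in both members. On the product side the calculation gives this comparison: the reaction energy in electronic energy at B3LYP-D3/TZVP in the gas phase (between the molecules of the two sides, each as the data set optimised it on its own) for the hydroxy member, 13.1 kcal/mol, is higher than that for the methyl member, 10.1 kcal/mol.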